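Groups first, as drawn in `COC[C:1]1=[CH:5][CH:9]=[CH:2][C@H:7]1[B:3](C)C>>COC[C:1]1=[CH:7][C@H:2]([B:3](C)C)[CH:9]=[CH:5]1`. In the reactant B3 bears two methyl groups and is bonded to C7, the one saturated carbon of the five-membered ring. C7 also bears a hydrogen and is a stereocentre. Its ring neighbours are C1, which bears the methoxymethyl side chain, and C2, which bears a hydrogen. As drawn, from left to right, this step is a [1,5]-sigmatropic shift of a boryl group around a cyclopentadiene ring.

Going round the ring from C7, the atoms run C1, C5, C9, C2 and back to C7. C5 and C9 each bear a hydrogen. The reactant's double bonds are C1-C5 and C2-C9, and C9-C5 is the single bond between them.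

Now the changes, by label. B3-C7 breaks and B3-C2 forms: one bond to boron is lost, one is new, and the boryl group ends up on the neighbour of C7 that lacks the side chain. In the ring, C7-C1 rises to a double bond and C9-C5 rises to a double bond. C2-C9 drops to a single bond and C5-C1 drops to a single bond. The five ring carbons stay joined in the same sequence, with no ring bond made or cut. The methyl groups on boron, the ring hydrogens and the side chain stay where they are.

New in the product: C2 is the saturated ring carbon and the stereocentre, bearing B3 and a hydrogen, while C7 bears one hydrogen and is doubly bonded to C1, which still carries the side chain.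

Both barriers are electronic energies in the gas phase, counted from the reactant at its lowest located minimum, on geometries from B3LYP-D3(BJ)/def2-SVP. Between M06-2X/def2-TZVP and ωB97M-V/def2-TZVP this step's barrier moves by +0.8 kcal/mol: from 4.4 kcal/mol to 5.2 kcal/mol. Over 38 steps of the class, computed alike, that change has a median of +0.7 kcal/mol; its middle eight tenths run from 0.0 kcal/mol to +0.9 kcal/mol: this step lies inside that span. Add the class's median to a barrier at M06-2X/def2-TZVP: in eight of ten or more of these steps the sum lay within 0.7 kcal/mol of the barrier at ωB97M-V/def2-TZVP; on a next step of the class allow for as much. For this step the sum is 5.1 kcal/mol and the barrier at ωB97M-V/def2-TZVP 5.2 kcal/mol: 0.1 kcal/mol apart, within the allowance; taken as it is, the barrier at M06-2X/def2-TZVP misses that at ωB97M-V/def2-TZVP by 0.8 kcal/mol; this step is one of the 38 steps counted.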